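I start at the reactant end of the path. Two molecules stand there, with no bond between them. I write the reaction down as drawn: `Fc1c(F)c(F)c([N:2]=[N+:1]=[N-:8])c(F)c1F.FC(F)(F)[C:6]#[C:3]C(F)(F)F>>Fc1c(F)c(F)c(-[n:2]2[n:1][n:8][c:3](C(F)(F)F)[c:6]2C(F)(F)F)c(F)c1F`.

I take the azide on the left. Its chain of nitrogens runs N2, N1, N8. N2 is bonded to a benzene ring that carries five fluorines. N1 bears the formal plus charge and N8 the formal minus charge. N8 is the free end of the chain.

Now the alkyne. C6 and C3 are joined by a triple bond. Each of the two carbons carries a trifluoromethyl group, and the two ends of the alkyne are alike as drawn.

Next I read the right side. The product holds a new ring of five atoms. I walk around it: N2, N1, N8, C3, C6, and back to N2. The fluorinated benzene ring stays on N2. The trifluoromethyl groups stay on C3 and C6.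

I compare the two sides atom by atom. Two bonds form: N2-C6 and N8-C3. Both ends of the azide chain find a partner in the drawing. N1 stands between them and forms no new bond. The drawing shows no bond that breaks.

The step drawn here, read from left to right, is a 1,3-dipolar cycloaddition of an azide to an alkyne.

Before I follow the path I fix my terms. The level is B3LYP-D3(BJ)/def2-SVP in the gas phase, the energies are given in electronic energy and a barrier is counted from the complex of the two partners, unless something else is named. The charges are IAO charges and the bond orders are of Wiberg's kind, in the IAO basis.

I keep my eye on four atoms: N2 and C6 on one side of the new ring, N8 and C3 on the other. Where do they stand at my next stop on the path? In the calculation, at 26% of the stretch of the path in which the bonds change, the electronic energy at B3LYP-D3(BJ)/def2-SVP in the gas phase is 15.5 kcal/mol above the complex of the two partners, with N2-C6 at 2.25 Å (bond order 0.20), N8-C3 at 2.26 Å (0.20).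

Where does the transition state lie? The transition state lies at 33% of the stretch of the path in which the bonds change.

How far have the bond changes come there? Judged by how far the bond changes have come at the transition state, 21% on average (under 40% early, over 60% late), the transition state is early; the per cent of the stretch says where it lies on the way, which is another measure.

How high is the transition state? The climb comes out as a barrier of 15.9 kcal/mol at B3LYP-D3(BJ)/def2-SVP in the gas phase, in electronic energy, above the complex of the two partners. Beside it stands a barrier of 18.1 kcal/mol at ωB97M-V/def2-TZVP//B3LYP-D3(BJ)/def2-SVP in the gas phase, in electronic energy, above the complex of the two partners.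

The path runs in one stage.

I turn to N2-C6 and N8-C3 again. How do these two new bonds stand at my next stop? Then at 97% of the stretch of the path in which the bonds change, the electronic energy at B3LYP-D3(BJ)/def2-SVP in the gas phase is 41.3 kcal/mol below the complex of the two partners, with N2-C6 at 1.45 Å (bond order 1.15), N8-C3 at 1.39 Å (1.25).

The point at 97% of that stretch is not the path's end: its energy stands 25.3 kcal/mol above the minimum at the product end of the path. The calculation gives a -66.6 kcal/mol reaction energy at B3LYP-D3(BJ)/def2-SVP in the gas phase, in electronic energy, between the minima at the two ends of the path.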